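Which bonds does the step `C/[CH:2]=[CH:5]/[CH:7]=[CH:4]/COC/[CH:3]=[CH:8]/C(F)(F)F>>C[C@@H:2]1[CH:5]=[CH:7][C@@H:4]2COC[C@H:3]2[C@@H:8]1C(F)(F)F` make and break, and what stands on its two sides?

The step drawn here, read from left to right, is an intramolecular Diels-Alder reaction.

Two carbon-carbon bonds have to be made, C2-C8 and C4-C3, and both are new on the product side. No bond is lost outright; what is gone are three double bonds. C2-C5 drops to a single bond, C7-C4 drops to a single bond, and C8-C3 drops to a single bond. C5-C7, single in the reactant, rises to a double bond.

The reactant is one open-chain molecule, an ether whose oxygen links a diene, running from C2 through C5 and C7 to C4, with an alkene of C3 and C8. C2 carries a methyl group, and C8 carries the trifluoromethyl group. C4 and C3 each carry one methylene of the link through the oxygen.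

The product is also one molecule, a bicyclic ether: a six-membered carbon ring with one double bond, fused to a five-membered ring that holds the oxygen. C4-C3 is the fusion bond of the two rings. C2-C8 joins the carbon with the methyl group to the carbon with the trifluoromethyl group. C2, C4, C3 and C8 are stereocentres as drawn in the product, and none of them is one in the reactant.

In this class one molecule becomes another; both reaction energies are differences between the reactant and the product, each at its lowest located minimum, product side less reactant side; the geometries, the harmonic frequencies and the energies all come from one level, B3LYP-D3(BJ)/def2-SVP in the gas phase; free energies are for ideal gases at 298.15 K, each species at 1 atm.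

A correction of +8.8 kcal/mol leads from this step's reaction energy of -31.3 kcal/mol in electronic energy to -22.5 kcal/mol in free energy.

Zero-point energy and thermal enthalpy give +2.5 kcal/mol of the correction, the entropy term +6.3 kcal/mol.

Over 14,077 computed steps of every class in which one molecule becomes another (up to 26 non-hydrogen atoms), 0.0 kcal/mol is the median correction, and from -1.7 kcal/mol to +2.8 kcal/mol lie four in five; without a class to go by, the estimate is the electronic reaction energy itself, give or take 2.8 kcal/mol.

+7.5 kcal/mol is the median correction of 360 counted steps of this one class; four in five of them lie from +6.3 kcal/mol to +9.1 kcal/mol; this step's own correction lies inside that range.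

The reaction energy in free energy of a further step of this class is estimated by its electronic reaction energy plus 7.5 kcal/mol, the margin being 1.6 kcal/mol (how far that range reaches from its median); such a margin covers the correction alone and says nothing of how accurate either reaction energy is.

Here the rule by the count of molecules leaves -31.3 kcal/mol as it stands, and the calculation gives -22.5 kcal/mol: a gap of 8.8 kcal/mol, outside that rule's margin of 2.8 kcal/mol.

Worked with the class's median, -31.3 kcal/mol plus 7.5 kcal/mol comes to -23.8 kcal/mol, 1.3 kcal/mol from the computed -22.5 kcal/mol, inside the class's margin of 1.6 kcal/mol; here the class's rule comes nearer.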